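`COC(=O)OC(C)(C)[C:5]#[CH:2].C[S:9][OH:7]>>COC(=O)OC(C)(C)[C:5](=[CH2:2])[S@@:9](C)=[O:7]`

`CCC(C)(C)[C:5]#[CH:2].C[S:9][OH:7]>>CCC(C)(C)[C:5](=[CH2:2])[S@:9](C)=[O:7]`

The two reactions shown share their class: either one, taken from left to right as drawn, is a syn addition of a sulfenic acid to an alkyne over five centres, giving the vinyl sulfoxide.

The single change between the two structures is one group: the methoxycarbonyloxy member carries a methoxycarbonyloxy group where the ethyl member carries an ethyl group. On the left-hand side of each reaction stand two molecules: a terminal alkyne, with its triple bond between C5 and C2, and the sulfenic acid, whose sulfur S9 bears a methyl group and the oxygen O7, with H7 on O7. On the right-hand side stands one molecule, the vinyl sulfoxide, in which C5 carries S9 and C2 is a methylene end. For both members the right-hand side has two bonds that the left-hand side lacks: C2-H7 forms and C5-S9 forms. One bond is gone: O7-H7 breaks. C2-C5 is drawn triple on the left and double on the right; O7-S9 is drawn single on the left and double on the right. The changed group stands further off, on neither C2 nor C5. On each side it sits on the unlabelled carbon bonded to C5, the one with two methyl groups. The atom that attaches the group, oxygen in the methoxycarbonyloxy member and carbon in the ethyl member, stands two bonds from C5.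

What is compared throughout is the electronic reaction energy in the gas phase; the four numbers rest on the structures optimised at B3LYP-D3(BJ)/def2-SVP; for both members the reaction energy is taken between the separate, relaxed molecules of the two sides, right-hand side less left-hand side; lower means further towards the negative; at 1.0 kcal/mol or less apart, two reaction energies are too close to call.

The methoxycarbonyloxy member has a reaction energy of -21.2 kcal/mol at B3LYP/def2-SVP, the ethyl member one of -15.2 kcal/mol; the two differ by 6.0 kcal/mol, with the methoxycarbonyloxy member the lower.

Taken at B3LYP-D3(BJ)/def2-SVP, the reaction energy is -29.9 kcal/mol in the methoxycarbonyloxy member's case and -24.9 kcal/mol in the ethyl member's: the methoxycarbonyloxy member is lower in reaction energy by 5.0 kcal/mol.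

The ethyl member's reaction energy less the methoxycarbonyloxy member's equals the energy of an exchange on paper, in which the ethyl member's reaction runs forwards and the methoxycarbonyloxy member's backwards.

As the level changes, the methoxycarbonyloxy member's reaction energy shifts by -8.7 kcal/mol, the ethyl member's by -9.7 kcal/mol; the difference between the two changes by 1.0 kcal/mol, from +6.0 kcal/mol to +5.0 kcal/mol.

In this class, where 279 pairs of 200 reactions are counted, a pair's difference changes by a median of 0.4 kcal/mol, against 6.6 kcal/mol for a reaction energy alone, both as sizes; in eight pairs out of ten the change is 0.9 kcal/mol or less; a lower member is named at B3LYP/def2-SVP in 184 pairs; at B3LYP-D3(BJ)/def2-SVP that member stays lower in 170, gives way in none, and the call is too close in 14; the pairs counted for the class include this pair.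

For a pair of the class that was not counted, carry the difference at B3LYP/def2-SVP over unchanged; eight times out of ten the difference at B3LYP-D3(BJ)/def2-SVP lies within 0.9 kcal/mol of that; the ranking is kept in 170 of 184 ranked pairs; a difference changes by 0.4 kcal/mol in the median, a reaction energy on its own shifts by 6.6 kcal/mol: at least twice as much; whether either level is right in itself, these counts do not say.

Held against that rule, this pair's difference changes by 1.0 kcal/mol, outside the rule's 0.9 kcal/mol; at B3LYP/def2-SVP as at B3LYP-D3(BJ)/def2-SVP, the lower reaction energy belongs to the methoxycarbonyloxy member.

How often such an estimate holds was counted on some computed cases of the class; for further cases it may hold less often.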